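`C[n:2]1[n:8][c:6](-c2ccncc2)[o:3][c:7]1=O`

Start with what a chemist sees in the drawing. The starting material is built on a five-membered ring with three heteroatoms next to the carbonyl carbon's neighbourhood. Going round that ring, the atoms are N2, N8, C6, O3 and C7. N2 carries the methyl group. C6 carries a pyridine ring, joined through the carbon opposite the pyridine nitrogen. C7 carries the carbonyl oxygen outside the ring, and its two ring neighbours are N2 and O3. N8 has no substituent at all.

The step as drawn is `C[n:2]1[n:8][c:6](-c2ccncc2)[o:3][c:7]1=O>>C[N-:2][N+:8]#[C:6]c1ccncc1.O=[C:7]=[O:3]`.

The step drawn here, read from left to right, is a loss of carbon dioxide from a 1,3,4-oxadiazol-2(3H)-one to a nitrile imine.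

Two ring bonds break, C6-O3 and N2-C7. C7-O3 rises to a double bond, and C7 leaves with both of its oxygens as `O=C=O`. The other fragment, `C[N-:2][N+:8]#[C:6]c1ccncc1`, keeps the methyl group and the pyridine ring. It is drawn with a formal negative charge on N2, a formal positive charge on N8, and a triple bond joining N8 to C6.

How high is the climb to the saddle point? And does one figure stay one figure when the kind of energy or the method changes? To keep the figures straight, unless something else is named, an energy here is an electronic energy at ωB97M-V/def2-TZVP on geometries from B3LYP-D3(BJ)/def2-SVP in the gas phase, and a barrier is counted from the minimum at the reactant end of the path. The calculation gives this step a 62.3 kcal/mol barrier in electronic energy above the minimum at the reactant end of the path at ωB97M-V/def2-TZVP//B3LYP-D3(BJ)/def2-SVP in the gas phase.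

Now go through the kinds of energy, one at a time. With zero-point energy counted in, the step has a 59.0 kcal/mol barrier in electronic energy with zero-point energy above the minimum at the reactant end of the path at ωB97M-V/def2-TZVP//B3LYP-D3(BJ)/def2-SVP in the gas phase. The next kind is enthalpy, which gives a 59.7 kcal/mol barrier in enthalpy above the minimum at the reactant end of the path at ωB97M-V/def2-TZVP//B3LYP-D3(BJ)/def2-SVP in the gas phase.

The next figure is the one that goes into the rate constant of a step: the gap between the saddle point and the starting minimum at a given temperature and pressure. With every mode treated as harmonic, the step has a 57.5 kcal/mol barrier in free energy (harmonic, 1 atm) above the minimum at the reactant end of the path at ωB97M-V/def2-TZVP//B3LYP-D3(BJ)/def2-SVP in the gas phase. With the low modes handled differently, the figure is a 58.1 kcal/mol barrier in free energy (low modes after Grimme, 1 atm) above the minimum at the reactant end of the path at ωB97M-V/def2-TZVP//B3LYP-D3(BJ)/def2-SVP in the gas phase. The harmonic figure on the other standard state is a 57.5 kcal/mol barrier in free energy (harmonic, 1 M) above the minimum at the reactant end of the path at ωB97M-V/def2-TZVP//B3LYP-D3(BJ)/def2-SVP in the gas phase. The matching figure with the low modes handled differently is a 58.1 kcal/mol barrier in free energy (low modes after Grimme, 1 M) above the minimum at the reactant end of the path at ωB97M-V/def2-TZVP//B3LYP-D3(BJ)/def2-SVP in the gas phase.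

What happens if the structures stay as they are and only the method for the energy changes? On the geometries optimised at B3LYP-D3(BJ)/def2-SVP, the saddle point's and those of the minima on both sides, the barrier in electronic energy above the minimum at the reactant end of the path in the gas phase comes to 55.5 kcal/mol at B3LYP-D3(BJ)/def2-SVP, 52.8 kcal/mol at B3LYP-D3(BJ)/def2-TZVP, 64.2 kcal/mol at M06-2X/6-31G(d), 60.3 kcal/mol at PBE0-D3(BJ)/def2-TZVP and 62.3 kcal/mol at ωB97M-V/def2-TZVP.

Three comparisons start from the method that supplied the geometries. For the first, set against B3LYP-D3(BJ)/def2-SVP, B3LYP-D3(BJ)/def2-TZVP//B3LYP-D3(BJ)/def2-SVP lowers the barrier, counted from the minimum at the reactant end of the path, by 2.7 kcal/mol, both in electronic energy in the gas phase. For the second, set against B3LYP-D3(BJ)/def2-SVP, M06-2X/6-31G(d)//B3LYP-D3(BJ)/def2-SVP raises the barrier, counted from the minimum at the reactant end of the path, by 8.7 kcal/mol, both in electronic energy in the gas phase. For the third, set against B3LYP-D3(BJ)/def2-SVP, PBE0-D3(BJ)/def2-TZVP//B3LYP-D3(BJ)/def2-SVP raises the barrier, counted from the minimum at the reactant end of the path, by 4.8 kcal/mol, both in electronic energy in the gas phase.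

Where does the step lead once both fragments are apart?

The step has a reaction energy in electronic energy between the minima at the two ends of the path at ωB97M-V/def2-TZVP//B3LYP-D3(BJ)/def2-SVP in the gas phase that comes to 48.8 kcal/mol.

It also has a reaction energy in electronic energy between the minima at the two ends of the path at B3LYP-D3(BJ)/def2-SVP in the gas phase that comes to 42.6 kcal/mol.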